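`C[O:4][C:6](=O)[N:2]=[C:8](C)C`

Student: If a paper quotes a barrier for this methoxy shift, how far does that number depend on the level named beside it?

Tutor: Start with the ring in which the bonds change. At the saddle point the reacting atoms O4, C6, N2 and C8 form a ring of four atoms, and everything that happens in this step happens along its edges. The reactant is `C[O:4][C:6](=O)[N:2]=[C:8](C)C`. In it the methoxy oxygen O4 is bonded to the carbonyl carbon C6, C6 is bonded to N2, and N2 carries a double bond to C8, the carbon with the two methyl groups. The product is `C[O:4][C:8](C)(C)[N:2]=[C:6]=O`. Here O4 is attached to C8, and C6 has kept its own oxygen and N2 as its only neighbours.

Read the changes off the two drawings. O4-C6 breaks. C8-O4 forms. C8-N2 drops to a single bond, and N2-C6 rises to a double bond. The methoxy group has moved from one end of the three-atom chain C6, N2, C8 to the other end, and no atom leaves the molecule.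

Now come the questions that the drawings leave open. How high is the climb to that four-membered arrangement? How far apart in energy are the two minima? And what happens to the barrier when the level is changed while the structures stay as they were optimised?

An energy needs a convention: the level is B3LYP-D3(BJ)/def2-SVP in the gas phase and the energies are given in electronic energy, unless something else is named; a barrier is counted from the minimum at the reactant end of the path. For the two ends of the path, the calculation gives a reaction energy of 2.8 kcal/mol in electronic energy between the minima at the two ends of the path at B3LYP-D3(BJ)/def2-SVP in the gas phase.

Then the barrier, going through the levels by name. With the saddle point and the minima on both sides kept as optimised at B3LYP-D3(BJ)/def2-SVP, the barrier in electronic energy above the minimum at the reactant end of the path in the gas phase comes to 41.7 kcal/mol at B3LYP-D3(BJ)/def2-SVP, 42.8 kcal/mol at B3LYP/def2-SVP and 45.5 kcal/mol at M06-2X/def2-TZVP.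

Two of these levels differ by the dispersion term alone, and the calculation isolates its share: at B3LYP-D3(BJ)/def2-SVP, in electronic energy, the D3(BJ) dispersion term lowers the barrier, counted from the minimum at the reactant end of the path, by 1.1 kcal/mol.

The remaining level is the one with another name in both parts, and for it the calculation finds that, set against B3LYP-D3(BJ)/def2-SVP, M06-2X/def2-TZVP//B3LYP-D3(BJ)/def2-SVP raises the barrier, counted from the minimum at the reactant end of the path, by 3.8 kcal/mol, both in electronic energy in the gas phase.

You also asked, in effect, about the product side. The same single points give a reaction energy of 3.8 kcal/mol in electronic energy between the minima at the two ends of the path at B3LYP/def2-SVP//B3LYP-D3(BJ)/def2-SVP in the gas phase. For the last level the calculation gives a reaction energy of 2.2 kcal/mol in electronic energy between the minima at the two ends of the path at M06-2X/def2-TZVP//B3LYP-D3(BJ)/def2-SVP in the gas phase.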